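At the reactant end of the path every bond is still as drawn, and the molecule is a five-membered ring, `CC(=O)OC[C:9]1=[C:5](C(F)(F)F)[N:4](C)[C:6](=[O:8])[C:2]1=O`. Its ring atoms run N4, C5, C9, C2, C6 and back to N4. The whole change as drawn is `CC(=O)OC[C:9]1=[C:5](C(F)(F)F)[N:4](C)[C:6](=[O:8])[C:2]1=O>>CC(=O)OC[C:9](/[C:5](C(F)(F)F)=[N:4]/C)=[C:2]=O.[C-:6]#[O+:8]`. As drawn, from left to right, this step is a loss of carbon monoxide from a pyrrole-2,3-dione to an imidoylketene.

Go round the ring from the nitrogen. N4 carries a methyl group and is bonded to two ring carbons, C5 and C6. C6 is a carbonyl carbon, doubly bonded to O8, with N4 on one side and C2 on the other. C2 is a second carbonyl carbon, bonded to C6 and C9, and its oxygen stays on it throughout. C9 and C5 share the carbon-carbon double bond of the ring. C9 bears the acetoxymethyl group, a methylene carbon joined to the oxygen of an acetate ester. C5 bears the trifluoromethyl group and is bonded to N4. N4, C5 and C9 each carry a carbon group; C2 and C6 each carry a carbonyl oxygen.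

The bonds that change can be read from the two sides of the reaction. Two bonds break: N4-C6 and C6-C2. These are the two ring bonds at C6, and with both gone C6 and O8 stand apart as carbon monoxide, `[C-:6]#[O+:8]`. No bond forms between atoms that were apart. The other four ring atoms are left as an open chain, `C/[N:4]=[C:5](/[C:9](=[C:2]=O)COC(C)=O)C(F)(F)F`. N4-C5 rises to a double bond, and N4 keeps its methyl group as the imine nitrogen. C9-C5 drops to a single bond. C2-C9 rises to a double bond, and C2 becomes the carbon of the ketene that bears its oxygen. C6-O8, drawn double in the reactant, is drawn triple in carbon monoxide. The product side holds two molecules where the reactant side holds one. The trifluoromethyl group now stands on the imine carbon, and the acetoxymethyl group stands on the neighbouring ketene carbon.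

How far a bond has come means the share that it has made of its change in Wiberg bond order between the path's two ends; energies are electronic, at B3LYP-D3(BJ)/def2-SVP, in the gas phase, counted from the minimum at the reactant end of the path. 48.2 kcal/mol is the barrier, +36.9 kcal/mol the reaction energy. At the saddle point N4-C6 measures 2.12 Å (bond order 0.29) and C6-C2 measures 2.26 Å (bond order 0.24). There the two breaking bonds have come 73% of their way on the mean; in its class, 227 steps computed alike, the median is 74% and eight of ten lie between 71% and 77%: this step lies inside that span. Cut in two at their median reaction energy, +38.0 kcal/mol, these steps part so: the less uphill half has its saddle points at a median of 73%, the other half at 76%: in this class the bonds have come less far at the saddle points of the less uphill steps; this step is of the less uphill half. Beside two other classes computed alike, from the most downhill on, each with its median reaction energy and the median of how far the bonds have come at its saddle points: 372 steps of the kind a retro-Diels-Alder loss of carbon dioxide from the bicyclic adduct of a 2-pyrone and an alkyne: -53.4 kcal/mol, 39%; 195 steps of the kind a rearrangement of an isocyanide to a nitrile: -19.3 kcal/mol, 61%; this step's own class, 227 steps: +38.0 kcal/mol, 74%. Eight of ten or more of the steps of this step's class keep within 3 points of its median; allow for as much on a next step of the class; less far the less uphill that next step is. With the geometries unchanged, a better level, ωB97M-V/def2-TZVP, gives this step a reaction energy of +27.4 kcal/mol. At ωB97M-V/def2-TZVP the median reaction energy for this step's class would be about +29 kcal/mol in place of +38.0 kcal/mol.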